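The reaction as drawn is `CC(=O)[N-:3]/[N+:8](C)=[N:9]/C.C[C:2]#[C:4]C>>CC(=O)[N:3]1[N:8](C)[N:9](C)[C:2](C)=[C:4]1C`. As drawn, from left to right, this step is a 1,3-dipolar cycloaddition of an azimine to an alkyne. The azimine `C/[N:9]=[N+:8](\C)[N-:3]C(C)=O` is a chain of three nitrogen atoms. N3, at one end, carries an acetyl group and the negative formal charge. N8, in the middle, carries a methyl group and the positive formal charge, and it has a double bond to N9. N9, at the other end, carries a methyl group of its own. The alkyne `C[C:2]#[C:4]C` has a methyl group on each of C2 and C4. Two bonds form between the molecules: N9-C2 forms at the methyl-bearing end of the chain, and N3-C4 forms at the acetyl-bearing end. N9-N8 drops to a single bond. C2-C4, a triple bond in the alkyne, is a double bond in the product `CC(=O)N1C(C)=C(C)N(C)N1C`. That product is a five-membered ring of three nitrogen atoms and two carbon atoms, with no formal charge on any atom. As its zero a barrier has the separated molecules; every barrier here is an electronic energy at B3LYP-D3(BJ)/def2-SVP; no structure was relaxed in a solvent model: each such model acts on the gas-phase geometries as they are. The barrier of this step is 11.3 kcal/mol in a conductor-like polarizable continuum model of acetonitrile, 11.1 kcal/mol in the SMD (solvation model based on density) continuum model of acetonitrile, a shift of -0.2 kcal/mol with the change of model. Taking the 418 counted steps of the class together, the same change of model shifts the barrier by -1.0 kcal/mol in the median, and by -1.5 kcal/mol to -0.5 kcal/mol in eight of ten; this step belongs to those counted and lies above that span. Where a further step of this class comes in, take 1.0 kcal/mol off the value in the conductor-like model of acetonitrile, and the result estimates that step's barrier in the SMD model of acetonitrile; that estimate has a margin of 0.5 kcal/mol, the span's greatest distance from the median; no error of a continuum model is in that margin, only the spread of the shift. This step's barrier by the rule is 11.3 kcal/mol less 1.0 kcal/mol, which is 10.3 kcal/mol, and the calculation in the SMD model of acetonitrile has 11.1 kcal/mol, so that 0.8 kcal/mol lies between the two, outside the margin; without the 1.0 kcal/mol of the rule the gap is 0.2 kcal/mol, the smaller of the two: here the 1.0 kcal/mol takes the estimate further off.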